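`C=C[C:3](C(=O)OC)=[N+:9]=[N-:4].C[C:8]#[C:1]CO>>C=C[C@:3]1(C(=O)OC)[N:9]=[N:4][C:8](C)=[C:1]1CO`

`C=C[C:3](C(=O)OC)=[N+:9]=[N-:4].CO[C:1]#[C:8]C>>C=C[C@@:3]1(C(=O)OC)[N:9]=[N:4][C:8](C)=[C:1]1OC`

One class holds both reactions shown: taken from left to right as drawn, either one is a 1,3-dipolar cycloaddition of a diazo compound to an alkyne.

The single change between the two structures is the group on C1: a hydroxymethyl group in the hydroxymethyl member, a methoxy group in the methoxy member. The left-hand side of each reaction holds two molecules. One is the same diazo compound in both members: its C3 bears a vinyl group and a methyl ester group and is joined to the diazo unit N9 and N4. The other is an alkyne with C1 and C8 in its triple bond and a methyl group on C8. The right-hand side of each reaction holds one molecule, a five-membered ring of C3, N9, N4, C8 and C1. Two bonds stand there that the left-hand side lacks: C3-C1 and N4-C8. C3-N9 drops to a single bond, and the triple bond C1-C8 is a double bond on the right-hand side. No pair of atoms bonded on the left-hand side is parted on the right-hand side. On both sides the changed group stands directly on C1, an atom whose bonds change: it is bonded through its methylene carbon in the hydroxymethyl member and through its oxygen in the methoxy member.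

Only the level changes; the reaction energies stay electronic and in the gas phase; reaction energies are ranked with their signs, the more negative being the lower, and not ranked at 1.0 kcal/mol or less apart; both reaction energies are defined alike: the difference between the separate, relaxed molecules of the two sides, with the left-hand side subtracted; the same structures, those optimised at B3LYP-D3(BJ)/def2-SVP, are used at both levels.

At B3LYP-D3(BJ)/def2-SVP the reaction energy of the hydroxymethyl member is -43.2 kcal/mol and that of the methoxy member -45.9 kcal/mol; the methoxy member's reaction energy is the lower of the two, by 2.7 kcal/mol.

The hydroxymethyl member's reaction energy at B3LYP-D3(BJ)/def2-TZVP amounts to -35.2 kcal/mol, the methoxy member's to -40.5 kcal/mol, so that the methoxy member lies 5.3 kcal/mol lower.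

On paper, the methoxy member's reaction forwards and the hydroxymethyl member's backwards add up to an exchange, whose energy is the methoxy member's reaction energy less the hydroxymethyl member's.

The shifts from B3LYP-D3(BJ)/def2-SVP to B3LYP-D3(BJ)/def2-TZVP are +8.0 kcal/mol (the hydroxymethyl member) and +5.4 kcal/mol (the methoxy member); with its sign, the difference is -2.7 kcal/mol before and -5.3 kcal/mol after the change, 2.6 kcal/mol apart.

For 566 counted pairs from 491 reactions of the class, the median sizes are 5.3 kcal/mol for the shift of a reaction energy and 0.6 kcal/mol for the change of a difference; in eight pairs out of ten the change stays at 1.2 kcal/mol or less; for the 448 pairs that can be ranked at B3LYP-D3(BJ)/def2-SVP, the ranking at B3LYP-D3(BJ)/def2-TZVP is the same in 390, reversed in 3 and too close to call in 55; the pairs counted for the class include this pair.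

Given a further pair from this class, the difference at B3LYP-D3(BJ)/def2-SVP serves as the estimate at B3LYP-D3(BJ)/def2-TZVP, to within 1.2 kcal/mol eight times out of ten; in 390 of the 448 ranked pairs the lower member stays the same; single reaction energies are shifted at least twice as much, 5.3 kcal/mol against 0.6 kcal/mol in the median; whether either level is right in itself, these counts do not say.

This pair's own difference changes by 2.6 kcal/mol between the two settings, outside the rule's 1.2 kcal/mol; the methoxy member stays the lower member, at B3LYP-D3(BJ)/def2-SVP and at B3LYP-D3(BJ)/def2-TZVP.

How often such an estimate holds was counted on some computed cases of the class; for further cases it may hold less often.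

On the same geometries the more reliable ωB97M-V/def2-TZVP gives reaction energies of -45.3 kcal/mol for the hydroxymethyl member and -50.2 kcal/mol for the methoxy member.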